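An aryl ring, an oxygen and a carbon-nitrogen double bond meet at the reacting atoms of `COC(=O)c1ccc[c:7]([O:9]/[C:2](C)=[N:8]/C)c1>>COC(=O)c1ccc[c:7]([N:8](C)[C:2](C)=[O:9])c1`. As drawn, from left to right, this step is a Chapman rearrangement.

What sits on the reacting atoms of the left-hand molecule? C7 is a carbon of a benzene ring, and each of its two ring neighbours carries a hydrogen. O9 links C7 to C2. C2 bears a methyl group and stands double-bonded to N8, and N8 bears a second methyl group. The molecule is an aryl imidate.

Where does the ring carry its other substituent? A methyl ester group stands on the ring, and one ring carbon separates its point of attachment from C7.

How far apart are C7 and N8 in the left-hand molecule? The connection from C7 to N8 runs through O9 and C2, with two atoms between them.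

What does the right-hand molecule contain? N8 holds three carbons: the ring carbon C7, the carbon of its methyl group and C2. C2 bears its methyl group and a double bond to O9, and O9 has no other partner. The molecule is an amide whose nitrogen carries the aryl ring, and it is an isomer of the left-hand molecule.

Which bonds change between the two? C7-N8 forms and C7-O9 breaks. O9-C2 rises to a double bond, and C2-N8 drops to a single bond.

The structures are the gas-phase ones throughout, and a solvent model is laid on them in single-point calculations; as its zero a barrier has the reactant at its lowest located minimum; barriers are told in electronic energy, at B3LYP-D3(BJ)/def2-SVP.

From the gas phase to a conductor-like polarizable continuum model of toluene this step's barrier goes from 40.0 kcal/mol to 38.5 kcal/mol: a change of -1.5 kcal/mol.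

In the class as counted, 151 steps, eight of ten shifts lie from -1.9 kcal/mol to -0.6 kcal/mol, around a median of -1.1 kcal/mol; this step belongs to those counted and lies within that span.

Should a further step of the class come up, take 1.1 kcal/mol off its barrier in the gas phase to estimate the one in the conductor-like model of toluene; that estimate has a margin of 0.8 kcal/mol, the span's greatest distance from the median; the margin is as wide as the shift scatters in the class and says nothing of a model's accuracy; at 0.8 kcal/mol the margin is over half of the median's 1.1 kcal/mol: the rule says which way the barrier shifts rather than how far.

Worked through for this step, 40.0 kcal/mol less 1.1 kcal/mol equals 38.9 kcal/mol; in the conductor-like model of toluene the calculation finds 38.5 kcal/mol, so that 0.4 kcal/mol lies between the two, inside the margin; had nothing been taken off, 1.5 kcal/mol would lie between the two.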